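Notes to self on one saddle point and the many numbers quoted for it. Bonds to make and break in `COC(=O)CC(=O)[N:8]=[S@:4](C)[CH:3](C)[CH3:2]>>COC(=O)CC(=O)[NH:8][S:4]C.C[CH:3]=[CH2:2]`: H2-N8 forms, H2-C2 breaks and C3-S4 breaks. The step drawn here, read from left to right, is a syn elimination of a sulfilimine over five centres, the nitrogen taking the beta hydrogen, giving an alkene and a sulfenamide.

Reading the drawing: N8 carries an acyl group that runs on to a methyl ester, and it is double bonded to S4 on the left. S4 also holds a methyl group and C3. C3 bears a methyl group of its own as well as C2, and C2 holds H2. On the right, the former H2 sits on N8, S4 keeps N8 and its methyl group, S4-N8 drops to a single bond, and the three-carbon fragment has left as an alkene, so C2-C3 rises to a double bond.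

Open questions. How high is the saddle point above the reactant? Which of the several numbers for that one saddle point is meant by "the barrier"? How far does the number move with the kind of energy, with the level of theory and with a continuum solvent? Where does the step end, relative to its start?

Convention for these notes: the level is ωB97M-V/def2-TZVP//B3LYP-D3(BJ)/def2-SVP in the gas phase, the energies are given in electronic energy and a barrier is counted from the reactant at its lowest located minimum, unless something else is named. The step then carries a 33.3 kcal/mol barrier above the reactant at its lowest located minimum, in electronic energy at ωB97M-V/def2-TZVP//B3LYP-D3(BJ)/def2-SVP in the gas phase.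

Now the kinds of energy, one at a time, for the same saddle point. Zero-point energy comes in, and the step has a 29.6 kcal/mol barrier above the reactant at its lowest located minimum, in electronic energy with zero-point energy at ωB97M-V/def2-TZVP//B3LYP-D3(BJ)/def2-SVP in the gas phase. Going on to enthalpy, the calculation places it at a 29.4 kcal/mol barrier above the reactant at its lowest located minimum, in enthalpy at ωB97M-V/def2-TZVP//B3LYP-D3(BJ)/def2-SVP in the gas phase. Free energy is next, with a 29.7 kcal/mol barrier above the reactant at its lowest located minimum, in free energy (harmonic, 1 atm) at ωB97M-V/def2-TZVP//B3LYP-D3(BJ)/def2-SVP in the gas phase. A different treatment of the low modes gives a 29.7 kcal/mol barrier above the reactant at its lowest located minimum, in free energy (low modes after Grimme, 1 atm) at ωB97M-V/def2-TZVP//B3LYP-D3(BJ)/def2-SVP in the gas phase.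

The standard state is the reference condition, a chosen pressure or concentration of each species, at which a free energy is quoted. Switching it, the step shows a 29.7 kcal/mol barrier above the reactant at its lowest located minimum, in free energy (harmonic, 1 M) at ωB97M-V/def2-TZVP//B3LYP-D3(BJ)/def2-SVP in the gas phase. With both switches in place, the step shows a 29.7 kcal/mol barrier above the reactant at its lowest located minimum, in free energy (low modes after Grimme, 1 M) at ωB97M-V/def2-TZVP//B3LYP-D3(BJ)/def2-SVP in the gas phase.

Next, keep the structures and vary the method. With the saddle point and the minima on both sides kept as optimised at B3LYP-D3(BJ)/def2-SVP, the barrier in electronic energy above the reactant at its lowest located minimum in the gas phase comes to 22.3 kcal/mol at B3LYP-D3(BJ)/def2-SVP, 31.8 kcal/mol at M06-2X/def2-TZVP, 24.5 kcal/mol at PBE0-D3(BJ)/def2-SVP, 32.2 kcal/mol at ωB97X-D/def2-TZVP and 33.3 kcal/mol at ωB97M-V/def2-TZVP. Each shift can also be read from the level of the geometries. With B3LYP-D3(BJ)/def2-SVP as the reference, M06-2X/def2-TZVP//B3LYP-D3(BJ)/def2-SVP gives a barrier, counted from the reactant at its lowest located minimum, that is 9.5 kcal/mol higher, in electronic energy in the gas phase. Likewise, with B3LYP-D3(BJ)/def2-SVP as the reference, ωB97X-D/def2-TZVP//B3LYP-D3(BJ)/def2-SVP gives a barrier, counted from the reactant at its lowest located minimum, that is 9.9 kcal/mol higher, in electronic energy in the gas phase. For the remaining one, with B3LYP-D3(BJ)/def2-SVP as the reference, PBE0-D3(BJ)/def2-SVP//B3LYP-D3(BJ)/def2-SVP gives a barrier, counted from the reactant at its lowest located minimum, that is 2.2 kcal/mol higher, in electronic energy in the gas phase.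

Continuum solvents come last, with two models for each of two solvents. Going from the gas phase to a conductor-like polarizable continuum model of acetonitrile at B3LYP-D3(BJ)/def2-SVP, in electronic energy, raises the barrier, counted from the reactant at its lowest located minimum, by 3.4 kcal/mol, and going from the gas phase to the SMD (solvation model based on density) continuum model of acetonitrile at B3LYP-D3(BJ)/def2-SVP, in electronic energy, raises the barrier, counted from the reactant at its lowest located minimum, by 3.1 kcal/mol. For the other solvent, going from the gas phase to a conductor-like polarizable continuum model of toluene at B3LYP-D3(BJ)/def2-SVP, in electronic energy, raises the barrier, counted from the reactant at its lowest located minimum, by 1.9 kcal/mol, and going from the gas phase to the SMD (solvation model based on density) continuum model of toluene at B3LYP-D3(BJ)/def2-SVP, in electronic energy, raises the barrier, counted from the reactant at its lowest located minimum, by 1.1 kcal/mol.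

Now the end of the path. The step shows a -2.7 kcal/mol reaction energy between the minima at the two ends of the path, in electronic energy at ωB97M-V/def2-TZVP//B3LYP-D3(BJ)/def2-SVP in the gas phase. The geometry's method shows a -10.1 kcal/mol reaction energy between the minima at the two ends of the path, in electronic energy at B3LYP-D3(BJ)/def2-SVP in the gas phase.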